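Bonds to make and break, read off `Br/[CH:5]=[CH:1]/[CH:3]=[CH2:4].O=C[C:8](Br)=[CH2:2]>>O=C[C@:8]1(Br)[CH2:4][CH:3]=[CH:1][C@H:5](Br)[CH2:2]1`: C4-C8 and C5-C2 form, and the remaining changes are changes of bond order. As drawn, from left to right, this step is a Diels-Alder reaction. The diene is `[CH2:4]=[CH:3]/[CH:1]=[CH:5]/Br`, a chain of four carbons running C4, C3, C1, C5, with C4 as its methylene end and a bromine and a hydrogen on C5. The dienophile is `[CH2:2]=[C:8](Br)C=O`: C2 is its methylene end, and C8 carries a bromine and a formyl group. In the diene, C4-C3 drops to a single bond, C1-C5 drops to a single bond, and C3-C1 rises to a double bond. In the dienophile, C8-C2 drops to a single bond. New in `O=C[C@:8]1(Br)[CH2:4][CH:3]=[CH:1][C@H:5](Br)[CH2:2]1` is a six-membered carbon ring: C8 now bears bromine, the formyl group, C4 and C2, while C5 bears bromine, hydrogen, C1 and C2, and both are stereocentres as drawn. At the saddle point the six reacting atoms form a ring; the shape is endo, with formyl as the reference group, and s-cis, with the carbonyl oxygen on the same side of its bond to C8 as the double bond C8-C2. Both barriers count from the separated molecules, at B3LYP-D3(BJ)/def2-SVP, with geometries and harmonic frequencies of that level, as ideal gases at 298.15 K and 1 atm each; in this class two molecules meet at the saddle point. To reach a free energy of activation the electronic barrier is corrected for zero-point energy, for thermal enthalpy and, through minus the temperature times its change, for entropy. The electronic barrier of this step, 9.6 kcal/mol, becomes 24.5 kcal/mol in free energy: the correction amounts to +14.9 kcal/mol. The entropy term alone comes to +13.9 kcal/mol: at the saddle point two molecules move as one unit, and free motion has turned into vibration. Four in five of 3,917 counted steps of the class show a correction from +14.2 kcal/mol to +15.8 kcal/mol, median +15.0 kcal/mol; this step's correction lies inside that range. Adding 15.0 kcal/mol to the electronic barrier of each of these steps gave the one in free energy to within 0.8 kcal/mol in at least four cases in five: the margin to keep. Tried on this step: 9.6 kcal/mol and 15.0 kcal/mol add up to 24.6 kcal/mol; the calculation gives 24.5 kcal/mol: 0.1 kcal/mol off, inside the margin. With the geometries unchanged, a better level, ωB97M-V/def2-TZVP, gives this step an electronic barrier of 16.7 kcal/mol.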